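`CC(C)/[CH:2]=[S+:8]/[O-:3].CN(C)C(=O)[CH:9]=[CH2:5]>>CC(C)[C@@H:2]1[S:8][O:3][CH2:5][C@H:9]1C(=O)N(C)C`

`CC(C)/[CH:2]=[S+:8]/[O-:3].Fc1cccc([CH:9]=[CH2:5])c1>>CC(C)[C@@H:2]1[S:8][O:3][CH2:5][C@H:9]1c1cccc(F)c1`

The two reactions drawn here belong to one class: read from left to right, each is a 1,3-dipolar cycloaddition of a sulfine (a thiocarbonyl oxide) to an alkene.

Both reactions use the same sulfine, and the same atoms react in both. The sulfine carries an isopropyl group and a hydrogen on C2; C2 is double-bonded to S8, and S8 holds O3. As drawn, S8 has the positive charge and O3 the negative one. The partner in each case is a terminal alkene, with C5 as its bare methylene end and C9 as the carbon that bears one group and one hydrogen. Two bonds form, C2-C9 and O3-C5. No atom leaves either molecule, and no bond is drawn as broken. C2-S8 drops to a single bond, and so does C9-C5.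

The one change between the reactions is the group on C9, which sits directly on an atom that takes up a new bond. In the dimethylcarbamoyl member, the alkene is an acrylamide: C9 is attached to a carbonyl carbon, and that carbon also holds a nitrogen with two methyl groups. In the 3-fluorophenyl member, the alkene is a styrene: C9 is attached to a benzene ring with a fluorine meta to that attachment.

Each product is a neutral saturated ring of five atoms, in the order C2, S8, O3, C5, C9, with sulfur and oxygen side by side. The isopropyl group stays on C2, and the varied group stays on C9.

Every barrier below is an electronic energy at B3LYP-D3(BJ)/def2-SVP; one set of geometries, from the gas phase, serves both media; which barrier is the lower is said only for gaps over 1.0 kcal/mol; the zero of both barriers is the separated molecules.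

In the gas phase, the dimethylcarbamoyl member has a barrier of 5.6 kcal/mol and the 3-fluorophenyl member one of 7.4 kcal/mol; the gap is 1.8 kcal/mol, and the lower barrier is the dimethylcarbamoyl member's.

The barriers in a conductor-like polarizable continuum model of acetonitrile are 9.4 kcal/mol for the dimethylcarbamoyl member and 10.3 kcal/mol for the 3-fluorophenyl member, a gap of 0.9 kcal/mol: too close to call.

Between the gas phase and the conductor-like model of acetonitrile the two barriers move by +3.8 kcal/mol (the dimethylcarbamoyl member) and +2.9 kcal/mol (the 3-fluorophenyl member); the gap between the two, counted as the 3-fluorophenyl member's barrier less the dimethylcarbamoyl member's, changes from +1.8 kcal/mol to +0.9 kcal/mol, by 0.9 kcal/mol.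

For the 436 pairs counted in this class, which 356 reactions make up, a gap moves by 0.7 kcal/mol in the median where a barrier moves by 2.2 kcal/mol (sizes alone), and by 1.1 kcal/mol or less in eight pairs of ten; 297 of the pairs have a gap that is called in the gas phase: in the conductor-like model of acetonitrile the order is kept in 252 of these, turned round in none and too close to call in 45; the count holds this pair too.

If a further pair of this class is in question, the gap in the gas phase stands for the gap in the conductor-like model of acetonitrile, give or take 1.1 kcal/mol in eight cases of ten; the barriers themselves move at least twice as far: 2.2 kcal/mol in the median against 0.7 kcal/mol; none of these numbers says how accurate the continuum model is.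

This pair's own move of the gap, 0.9 kcal/mol, lies within the 1.1 kcal/mol of eight in ten; the order of the two is called in the gas phase and too close to call in the conductor-like model of acetonitrile.

How often such an estimate holds was counted on some computed cases of the class; for further cases it may hold less often.

Each member's transition state is the exo one; the endo paths are not compared here. A basis as small as def2-SVP describes oxidised sulfur poorly. Outside that comparison, on the same geometries, the more reliable ωB97M-V/def2-TZVP gives gas-phase barriers of 17.8 kcal/mol for the dimethylcarbamoyl member and 18.7 kcal/mol for the 3-fluorophenyl member.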